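`Cc1ccc([N+:9]([CH-:7][CH:8]=[CH2:6])=[CH2:5])cc1`

C5-C6 has to form, and it is the one new bond in `Cc1ccc([N+:9]([CH-:7][CH:8]=[CH2:6])=[CH2:5])cc1>>Cc1ccc([N:9]2[CH:7]=[CH:8][CH2:6][CH2:5]2)cc1`. C7-C8 rises to a double bond. N9-C5 drops to a single bond, and C8-C6 drops to a single bond as well. I check that against the drawing. In `Cc1ccc([N+:9]([CH-:7][CH:8]=[CH2:6])=[CH2:5])cc1`, N9 carries the plus charge and C7 the minus charge. C5 is a methylene end doubly bonded to N9, and C6 is a methylene end doubly bonded to C8. The chain runs C5, N9, C7, C8, C6, so a ring closes between its two ends. The product `Cc1ccc(N2C=CCC2)cc1` holds a new five-membered ring with the nitrogen in it.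

Now the change. I set the second reaction beside the first: `CC[N+:9]([CH-:7][CH:8]=[CH2:6])=[CH2:5]>>CC[N:9]1[CH:7]=[CH:8][CH2:6][CH2:5]1`. The same labels mark the same reacting atoms, and the same bonds change. The one difference is the group on N9: a 4-methylphenyl group in one member, an ethyl group in the other. That group does not sit on a spectator. N9 is an end of N9-C5, one of the bonds that change, and C5 is an end of the new bond C5-C6.

That leaves me with open questions. What does the swap on N9 do to the barrier? What does it do to C5-C6 at the transition state? Where does each member end up?

I start with the barrier, and for that I need energies. What follows is electronic energy at ωB97M-V/def2-TZVP on geometries from B3LYP-D3(BJ)/def2-SVP in the gas phase wherever nothing else is named, with each barrier counted from the minimum at the reactant end of the path. Now the comparison of the two members: going from the ethyl member to the 4-methylphenyl member lowers the barrier in electronic energy above the minimum at the reactant end of the path at ωB97M-V/def2-TZVP//B3LYP-D3(BJ)/def2-SVP in the gas phase by 2.0 kcal/mol, from 10.3 kcal/mol to 8.3 kcal/mol.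

Next I look at the saddle points. The new bond is the one I want to see, so I take C5-C6. The calculation has C5-C6 measuring 2.45 Å at the transition state of the ethyl member, and beside it stands C5-C6 measuring 2.48 Å at the transition state of the 4-methylphenyl member.

Before I go on, I fix my terms. The charges are IAO charges and the bond orders are of Wiberg's kind, in the IAO basis, at B3LYP-D3(BJ)/def2-SVP. Where on the path does each saddle point sit? The transition state is early in both members. What about the two carbons that are joining? I compare their charges across the members. The two members are about the same in the charge on C5 and the charge on C6, all at the transition state.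

Now I go to the far end of the path, to the product minima. How do the two members compare there? The reaction energy in electronic energy between the minima at the two ends of the path at ωB97M-V/def2-TZVP//B3LYP-D3(BJ)/def2-SVP in the gas phase for the 4-methylphenyl member, -46.9 kcal/mol, is lower than that for the ethyl member, -41.9 kcal/mol.

One more pair of barriers remains. For the ethyl member, the calculation also has a barrier for the ethyl member of 11.7 kcal/mol in electronic energy above the minimum at the reactant end of the path at B3LYP-D3(BJ)/def2-SVP in the gas phase. Beside it I put a barrier for the 4-methylphenyl member of 9.1 kcal/mol in electronic energy above the minimum at the reactant end of the path at B3LYP-D3(BJ)/def2-SVP in the gas phase.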